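Which groups sit on the reacting atoms in `Fc1c(F)c(F)c([N:6]=[N+:9]=[N-:3])c(F)c1F.O=[N+]([O-])[C:2]1=[CH:4]CCC1>>O=[N+]([O-])[C@@:2]12CCC[C@@H:4]1[N:3]=[N:9][N:6]2c1c(F)c(F)c(F)c(F)c1F`? N6 carries a pentafluorophenyl ring, N9 stands in the middle of the azide chain and N3 ends it. C2 carries a nitro group and C4 a hydrogen; the double bond C2-C4 lies in a five-membered carbon ring.

What must change? The bonds N6-C2 and N3-C4 form, and C2-C4 and N6-N9 each drop to a single bond. The step drawn here, read from left to right, is a 1,3-dipolar cycloaddition of an azide to an alkene.

What should the structures alone lead one to think about the energy? The forecaster reasoned that the barrier would come from bending the azide and pyramidalizing C2 and C4. It reasoned that the pentafluorophenyl ring would dampen donation from the azide to the alkene and would lower the azide's own empty orbital. The forecaster expected the two partners to interact in a balanced way. The forecaster thought that the quaternary centre forming at C2 would push the barrier up. The forecaster argued that two sigma bonds in place of two pi bonds would release energy. It expected some of that gain to be lost with the conjugation of the nitro group and with the fused bicyclic framework.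

How high is the barrier? The setting, unless another is named: electronic energy, ωB97M-V/def2-TZVP//B3LYP-D3(BJ)/def2-SVP, the gas phase, with a barrier measured from the separated molecules. The calculation arrives at a barrier of 15.2 kcal/mol above the separated molecules, in electronic energy at ωB97M-V/def2-TZVP//B3LYP-D3(BJ)/def2-SVP in the gas phase. The blind forecast of 19.0 kcal/mol for the barrier in electronic energy above the separated molecules at ωB97M-V/def2-TZVP//B3LYP-D3(BJ)/def2-SVP in the gas phase was 3.8 kcal/mol too high.

What does the kind of energy do to that figure? The zero-point term brings a barrier of 16.3 kcal/mol above the separated molecules, in electronic energy with zero-point energy at ωB97M-V/def2-TZVP//B3LYP-D3(BJ)/def2-SVP in the gas phase. Enthalpy comes next, with a barrier of 15.7 kcal/mol above the separated molecules, in enthalpy at ωB97M-V/def2-TZVP//B3LYP-D3(BJ)/def2-SVP in the gas phase. The step to free energy gives a barrier of 30.5 kcal/mol above the separated molecules, in free energy (harmonic, 1 atm) at ωB97M-V/def2-TZVP//B3LYP-D3(BJ)/def2-SVP in the gas phase. Treating the low modes after Grimme gives a barrier of 31.4 kcal/mol above the separated molecules, in free energy (low modes after Grimme, 1 atm) at ωB97M-V/def2-TZVP//B3LYP-D3(BJ)/def2-SVP in the gas phase.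

What remains is the standard state. The standard state of a free energy names the concentration at which each dissolved molecule is counted. The harmonic treatment then comes to a barrier of 28.6 kcal/mol above the separated molecules, in free energy (harmonic, 1 M) at ωB97M-V/def2-TZVP//B3LYP-D3(BJ)/def2-SVP in the gas phase. With the low modes after Grimme, the computed value is a barrier of 29.5 kcal/mol above the separated molecules, in free energy (low modes after Grimme, 1 M) at ωB97M-V/def2-TZVP//B3LYP-D3(BJ)/def2-SVP in the gas phase.

What do other levels give on the same structures? Keeping the structures of the saddle point and of the minima on both sides as B3LYP-D3(BJ)/def2-SVP gave them, the barrier in electronic energy above the separated molecules in the gas phase is 8.4 kcal/mol at B3LYP-D3(BJ)/def2-SVP, 14.1 kcal/mol at B3LYP-D3(BJ)/def2-TZVP, 12.3 kcal/mol at M06-2X/6-31G(d), 18.5 kcal/mol at ωB97X-D/def2-TZVP and 15.2 kcal/mol at ωB97M-V/def2-TZVP. Starting from the geometry's own level, set against B3LYP-D3(BJ)/def2-SVP, B3LYP-D3(BJ)/def2-TZVP//B3LYP-D3(BJ)/def2-SVP raises the barrier, counted from the separated molecules, by 5.7 kcal/mol; both barriers are in electronic energy in the gas phase. A second comparison concerns another functional: set against B3LYP-D3(BJ)/def2-SVP, M06-2X/6-31G(d)//B3LYP-D3(BJ)/def2-SVP raises the barrier, counted from the separated molecules, by 3.9 kcal/mol; both barriers are in electronic energy in the gas phase. The third comparison closes the list: set against B3LYP-D3(BJ)/def2-SVP, ωB97X-D/def2-TZVP//B3LYP-D3(BJ)/def2-SVP raises the barrier, counted from the separated molecules, by 10.1 kcal/mol; both barriers are in electronic energy in the gas phase.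

Where does the step lead? The step ends on a reaction energy that comes to -34.0 kcal/mol between the separate, relaxed molecules of the two sides, in electronic energy at ωB97M-V/def2-TZVP//B3LYP-D3(BJ)/def2-SVP in the gas phase. The blind forecast of -28.0 kcal/mol for the reaction energy in electronic energy between the separate, relaxed molecules of the two sides at ωB97M-V/def2-TZVP//B3LYP-D3(BJ)/def2-SVP in the gas phase was 6.0 kcal/mol too high. The path shows a reaction energy that comes to -24.5 kcal/mol between the minima at the two ends of the path, in electronic energy at ωB97M-V/def2-TZVP//B3LYP-D3(BJ)/def2-SVP in the gas phase. The geometry's own level brings a reaction energy that comes to -17.0 kcal/mol between the minima at the two ends of the path, in electronic energy at B3LYP-D3(BJ)/def2-SVP in the gas phase.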